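In `COC(=O)Cc1cc[n:9]cc1` the ring nitrogen N9 bears no substituent, and the ring carbon opposite it carries a methylene group joined to an ester group. In `C[C:2](=[O:3])[O:5][OH:1]` O1 carries H1 and is bonded to O5, O5 is bonded to C2, and C2 bears the double-bonded O3 and a methyl group. The step as drawn runs `COC(=O)Cc1cc[n:9]cc1.C[C:2](=[O:3])[O:5][OH:1]>>COC(=O)Cc1cc[n+:9]([O-:1])cc1.C[C:2]([OH:3])=[O:5]`. The step drawn here, read from left to right, is an oxidation of a pyridine at nitrogen to its N-oxide by a peracid. N9-O1 forms and H1-O3 forms, while O1-H1 and O1-O5 break. O5-C2 rises to a double bond and C2-O3 drops to a single bond.

From these structures the nitrogen lone pair would be expected to attack O1 along the axis of O1-O5. The forecaster reasoned that O1-O5 would cleave as O1 was pulled toward N9. H1 would then be relayed from O1 to O3, so that the fragment would leave as the neutral acid. The forecaster judged that the ester group would weaken the nitrogen as a nucleophile only mildly. It reasoned that the charge separation between neutral partners would go unstabilized, and it expected a barrier raised on that account. The forecaster argued that O1-O5 would have to be substantially broken before the proton became acidic enough to move. H1-O3 should then change at a later stage and be completed beyond the transition state. The transition state was expected to be central, since neither N9-O1 nor O1-O5 should be near completion. The forecaster concluded that the lagging relay would give two stages through a single transition state.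

To follow these bonds along the path, bond orders are Wiberg bond orders in the IAO basis and charges are IAO charges. Here the level is B3LYP-D3(BJ)/def2-SVP in the gas phase, energies are told in electronic energy and a barrier is measured from the complex of the two partners, save where something else is named. The atoms to watch are N9, O1, H1 and O3. At 3% of the stretch of the path in which the bonds change, the electronic energy at B3LYP-D3(BJ)/def2-SVP in the gas phase is 17.9 kcal/mol above the complex of the two partners, with N9-O1 at 2.14 Å (bond order 0.13), H1-O3 at 1.75 Å (0.10), O1-H1 at 0.99 Å (0.74), O1-O5 at 1.54 Å (0.84). Where does the transition state lie? The transition state comes at 45% of the stretch of the path in which the bonds change. O1 remains the atom to watch at this saddle point. At 45% of the stretch of the path in which the bonds change, the electronic energy at B3LYP-D3(BJ)/def2-SVP in the gas phase is 25.8 kcal/mol above the complex of the two partners, with N9-O1 at 1.81 Å (bond order 0.49), H1-O3 at 1.59 Å (0.17), O1-H1 at 1.02 Å (0.69), O1-O5 at 1.89 Å (0.45).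

How high is the saddle point? The calculation gives a barrier that comes to 31.2 kcal/mol above the complex of the two partners, in electronic energy at ωB97M-V/def2-TZVP//B3LYP-D3(BJ)/def2-SVP in the gas phase. The level of the geometry has a barrier that comes to 25.8 kcal/mol above the complex of the two partners, in electronic energy at B3LYP-D3(BJ)/def2-SVP in the gas phase. The blind forecast of 18.0 kcal/mol for the barrier in electronic energy above the complex of the two partners at B3LYP-D3(BJ)/def2-SVP in the gas phase was 7.8 kcal/mol too low. Its position on the way comes next. The blind forecast that the transition state would be central does not hold: the four forming and breaking bonds have made 29% of their change in bond order at the transition state, on average: by that measure (under 40% early, over 60% late) it is early; where it lies on the way, in per cent of the stretch, is another measure.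

Do the bonds change together or one after the other? The blind forecast that O1-O5 would change before H1-O3 along the path holds: along the path O1-O5 changes before H1-O3. Around O1, O1-O5 is half changed at 41% of the stretch of the path in which the bonds change, and N9-O1 is half changed at 57% of that stretch. For the proton H1, H1-O3 is half changed at 82% of that stretch, and O1-H1 is half changed at 88% of that stretch. And the shape of the path? The blind forecast that the path would run in two stages does not hold: the path has a single stage.

From the point at 45% of the stretch of the path in which the bonds change, the energy has 54.9 kcal/mol yet to fall to the minimum at the product end of the path. The step has a -29.1 kcal/mol reaction energy between the minima at the two ends of the path, in electronic energy at B3LYP-D3(BJ)/def2-SVP in the gas phase.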